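Start with what hangs on the atoms that react, all of it plain from the drawing: `CCC[C:2](=[O:8])[CH2:4][B:7](C)C>>CCC[C:2]([O:8][B:7](C)C)=[CH2:4]`. The step drawn here, read from left to right, is a 1,3-shift of boron from carbon to oxygen in an alpha-boryl ketone.

The ketone carbon C2 carries three partners: a straight propyl chain, the carbonyl oxygen O8 through a double bond, and the methylene carbon C4. C4 has two hydrogens and links C2 to the boron atom B7. B7 carries two methyl groups as well as C4, which makes three groups on boron and no fourth. In the reactant B7 and O8 share no bond; the path between them runs through C4 and C2, in the order B7, C4, C2, O8.

The propyl chain and the two methyl groups lie outside the change, and they stand unaltered on both sides of the arrow. No hydrogen changes its place either. Neither side of the drawing has a formal charge, and neither side has a ring.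

Four bonds change, all of them among these four labelled atoms. B7-O8 forms as a new bond. B7-C4 breaks, and boron ends up on oxygen with its two methyl groups and three groups in all, as in the reactant. C2-O8 drops to a single bond, which leaves O8 joined to both C2 and B7. C4-C2 rises to a double bond, which makes C4 a methylene end with its two hydrogens.

Gas phase, electronic energies, barriers from the reactant at its lowest located minimum; the geometries come from B3LYP-D3(BJ)/def2-SVP. The barrier of this step: 10.4 kcal/mol at B3LYP-D3(BJ)/def2-SVP; 11.8 kcal/mol at B3LYP-D3(BJ)/def2-TZVP; the move, +1.4 kcal/mol. In its class, 50 steps computed alike, the same change comes to +1.4 kcal/mol in the median and to between +0.7 kcal/mol and +1.7 kcal/mol in eight of ten: this step lies inside that span. A next step of this class computed alike: its barrier at B3LYP-D3(BJ)/def2-SVP plus the class's median, give or take 0.7 kcal/mol, is what to expect at B3LYP-D3(BJ)/def2-TZVP: it held in eight of ten or more of these steps. For this step too the sum came within the allowance: 11.8 kcal/mol, 0.0 kcal/mol from its barrier at B3LYP-D3(BJ)/def2-TZVP; without the median added the miss is 1.4 kcal/mol; this step is one of the 50 steps counted.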